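I look at what the forecaster looked at first: `C/[N+:3]([CH2-:9])=[CH:7]/[C:1](C)=O.CO[C:4](C)=[CH2:5]>>CO[C@@:4]1(C)[CH2:9][N:3](C)[C@H:7]([C:1](C)=O)[CH2:5]1`.

As drawn, from left to right, this step is a 1,3-dipolar cycloaddition of an azomethine ylide to an alkene.

Partner A is `[CH2-:9]/[N+:3](C)=[CH:7]\[C:1](C)=O`, which bears C1, N3, C7 and C9, and partner B is `[CH2:5]=[C:4](C)OC`, which bears C4 and C5.

I read the drawing before anything else. N3 carries a methyl group and stands between C7 and C9. N3 bears a formal positive charge, and C9 bears a formal negative charge. C7 carries an acetyl group, with C1 as its carbonyl carbon. C9 is a bare methylene end. In partner B, C4 carries a methoxy group and a methyl group. C5 is the terminal methylene. Two bonds form: C7-C5 and C9-C4. C5-C4 drops to a single bond, and so does N3-C7. The product is a five-membered ring with one nitrogen in it.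

Now the forecaster's reasoning. The forecaster reasoned that C9 should be the nucleophilic end of the ylide, probably mistakenly, since the enolate-like C7 is the likelier nucleophilic end. It reasoned that the acetyl group should pull density away from C7 and make that end electrophilic, but that polarity is probably mistaken too, since the iminium-like C9 is the likelier electrophilic end. The forecaster expected the methoxy group to push density into the double bond. That should leave C5 electron-rich and C4 electron-poor. The forecaster concluded that C5 should attack C7. It expected C7-C5 to be the shorter forming bond at the transition state, and it expected C9-C4 to be clearly the longer one. The forecaster argued that the acetyl group should lower the empty orbital of the ylide. It argued that the methoxy group should raise the filled orbital of the alkene. The forecaster guessed a barrier above the complex of the two partners from that orbital pairing. The forecaster judged that both forming bonds should still be long at the transition state, so the saddle point should be early.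

I turn to the calculation. The path runs in one stage.

I take the lengths one at a time. The optimised saddle point has C7-C5 at 2.43 Å at the transition state. The forecast of 2.15 Å for C7-C5 proved 0.28 Å too short.

The second forming bond comes in with C9-C4 at 2.23 Å. The forecast of 2.55 Å for C9-C4 proved 0.32 Å too long.

I set the two side by side. C7-C5 at the transition state, 2.43 Å, is longer than C9-C4, 2.23 Å.

For scale, the closed ring has C7-C5 at 1.57 Å at the product end of the path and C9-C4 at 1.55 Å.

How far have the two new bonds come? By bond order is meant the Wiberg bond order in the IAO basis, by charge the IAO charge, at B3LYP-D3(BJ)/def2-SVP.

The saddle point carries a C7-C5 bond order of 0.26 at the transition state and a C9-C4 bond order of 0.36. Elsewhere in the two partners I read a C5-C4 bond order of 1.49, a C9-N3 bond order of 1.31 and a C7-C1 bond order of 1.14. C7-C5 stands at 28% of its change in bond order, and C9-C4 stands at 37% of its change in bond order. On average the two forming bonds stand at 33% of their change in bond order. The blind forecast that the transition state would be early holds: the saddle point is early.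

Now I ask about charge. Partner A has given up 0.04 e of charge at the transition state, and partner B has taken up 0.04 e of charge at the transition state.

The orbitals are next. Partner A has the HOMO of partner A at -5.2 eV at B3LYP-D3(BJ)/def2-SVP and the LUMO of partner A at -1.3 eV at B3LYP-D3(BJ)/def2-SVP. Partner B has the HOMO of partner B at -6.0 eV at B3LYP-D3(BJ)/def2-SVP and the LUMO of partner B at 0.8 eV at B3LYP-D3(BJ)/def2-SVP. The gap from the HOMO of partner A to the LUMO of partner B at B3LYP-D3(BJ)/def2-SVP, 6.0 eV, is larger than the gap from the HOMO of partner B to the LUMO of partner A at B3LYP-D3(BJ)/def2-SVP, 4.7 eV.

What remains is the energy. Here the level is ωB97X-D/def2-TZVP//B3LYP-D3(BJ)/def2-SVP in the gas phase, energies are told in electronic energy and a barrier is measured from the complex of the two partners, save where something else is named.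

For the whole step I have a reaction energy of -40.5 kcal/mol at ωB97X-D/def2-TZVP//B3LYP-D3(BJ)/def2-SVP in the gas phase, in electronic energy, between the minima at the two ends of the path.

I split the climb into its parts. The electronic distortion energy of partner A at B3LYP-D3(BJ)/def2-SVP in the gas phase, 12.8 kcal/mol, is smaller than that of partner B, 16.3 kcal/mol.

Against that cost stands an electronic interaction energy of -20.1 kcal/mol between the two distorted partners at the transition state at B3LYP-D3(BJ)/def2-SVP in the gas phase.

The 12.8 kcal/mol of electronic energy to distort partner A, the 16.3 kcal/mol of electronic energy to distort partner B and the electronic interaction energy of -20.1 kcal/mol between them add up to the barrier of 9.0 kcal/mol in electronic energy above the separated molecules at B3LYP-D3(BJ)/def2-SVP in the gas phase.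

The climb I came for is a barrier of 17.9 kcal/mol at ωB97X-D/def2-TZVP//B3LYP-D3(BJ)/def2-SVP in the gas phase, in electronic energy, above the complex of the two partners.

The blind forecast of 12.0 kcal/mol for the barrier in electronic energy above the complex of the two partners at ωB97X-D/def2-TZVP//B3LYP-D3(BJ)/def2-SVP in the gas phase proved 5.9 kcal/mol too low.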